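Which bonds have to be made and broken in `COc1ccc([C:1]#[N+:4][CH2-:2])cc1.[CH:3]#[CH:8]>>COc1ccc([C:1]2=[N:4][CH2:2][CH:8]=[CH:3]2)cc1`, what sits at the reacting atoms, and what barrier does the calculation give for the step? Two bonds have to be made, C1-C3 and C2-C8, and none has to be broken. The step drawn here, read from left to right, is a 1,3-dipolar cycloaddition of a nitrile ylide to an alkyne. The ylide `[CH2-:2][N+:4]#[C:1]c1ccc(OC)cc1` is a chain of three atoms with N4 between C1 and C2; N4 carries the formal positive charge and C2 the formal negative charge. C1 bears no hydrogen and holds an aryl group, a benzene ring with a methoxy group para to C1. C2 is a methylene end with two hydrogens. The alkyne `[CH:3]#[CH:8]` has one hydrogen on each of C3 and C8, and nothing else is attached to either carbon. C3-C8, drawn triple in the alkyne, is drawn double in the product `COc1ccc([C:1]2=[N:4][CH2:2][CH:8]=[CH:3]2)cc1`. The carbon-nitrogen triple bond of the ylide is drawn double there as well, and N4 and C2 carry no formal charge in that structure. The product has a five-membered ring made up of C1, N4, C2, C8 and C3. Each barrier stands above the separated molecules; a solvent model enters by single points alone, on the geometries optimised in the gas phase; the level is B3LYP-D3(BJ)/def2-SVP throughout, and the kind of energy is electronic. This step's barrier is 4.8 kcal/mol in the gas phase and 6.2 kcal/mol in a conductor-like polarizable continuum model of acetonitrile; that makes a shift of +1.4 kcal/mol. Looking at all 305 counted steps of this class, the median shift of the barrier is +1.8 kcal/mol; eight of ten lie between +1.1 kcal/mol and +2.6 kcal/mol; this step, itself counted, lies within that span. When a further step of the class is taken up, the barrier in the gas phase plus 1.8 kcal/mol serves as the estimate of the one in the conductor-like model of acetonitrile, plus or minus 0.8 kcal/mol, the span's greatest distance from the median; the margin takes up the spread of the shift: how near a continuum model comes to a real solvent is another matter. For the step at hand, 4.8 kcal/mol plus 1.8 kcal/mol gives 6.6 kcal/mol, while the conductor-like model of acetonitrile gives 6.2 kcal/mol, and that leaves 0.4 kcal/mol, inside the margin; had nothing been added, 1.4 kcal/mol would lie between the two.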